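`C[Si:2](C)(C)[C:4](c1cccc(C#N)c1)=[O:5]`

Take the bonds to be made and broken, Si2-O5 and Si2-C4, and read them off the reaction as drawn: `C[Si:2](C)(C)[C:4](c1cccc(C#N)c1)=[O:5]>>C[Si:2](C)(C)[O:5][C:4]c1cccc(C#N)c1`. As drawn, from left to right, this step is a 1,2-shift of silicon from carbon to oxygen in an acylsilane. What do you have on the left? The molecule is a benzoyl unit with a cyano group at the meta position of its ring, and the trimethylsilyl group stands on the carbonyl carbon, C4, in place of the hydrogen of an aldehyde. O5 is the carbonyl oxygen, tied to C4 by a double bond. What do you have on the right? It is an isomer of that molecule, a siloxycarbene, with the trimethylsilyl group on O5. Which bond is new? Si2-O5 forms, and O5 becomes the oxygen of a silyl ether. Which bond is gone? Si2-C4 breaks, and C4 has lost its silicon. What happens between the two reacting atoms of the carbonyl group? C4-O5 drops to a single bond. Now count at C4 on the right: two bonds, no hydrogen, no formal charge, which makes it a neutral divalent carbon, the carbene centre. O5 has two single bonds and carries no formal charge either. Si2 has four bonds on each side of the arrow, with O5 as its new partner on the right.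

The level is B3LYP-D3(BJ)/def2-SVP in the gas phase, for geometries and harmonic frequencies too; throughout this class one molecule becomes another; both reaction energies are taken between the reactant and the product, each at its lowest located minimum, the reactant side's energy being taken off the product side's; each species counts as an ideal gas at 1 atm, 298.15 K. This step's reaction energy is 28.0 kcal/mol in electronic energy and 26.9 kcal/mol in free energy: a correction of -1.1 kcal/mol. The entropy term alone comes to -0.4 kcal/mol: as many molecules leave as entered, and what changes is mostly vibration; the rest of the correction, -0.7 kcal/mol, is zero-point energy and thermal enthalpy. Whatever the class, over 14,077 computed steps in which one molecule becomes another, the largest with 26 non-hydrogen atoms, the middle one of the corrections is 0.0 kcal/mol; four in five stay between -1.7 kcal/mol and +2.8 kcal/mol; so a step of no known class is estimated by its electronic reaction energy unchanged, with 2.8 kcal/mol as the margin. In this one class 105 steps are counted: median correction -0.8 kcal/mol, four fifths of them between -1.5 kcal/mol and -0.1 kcal/mol; this step lies inside that range. On a further step of the class the estimate of the reaction energy in free energy is its electronic reaction energy less 0.8 kcal/mol, give or take 0.7 kcal/mol, that range's farthest reach from its median; neither margin says how accurate a reaction energy is at this level: each measures the spread of the correction. On this step the coarser rule adds nothing: 28.0 kcal/mol against 26.9 kcal/mol computed, 1.1 kcal/mol apart, inside the coarser rule's margin of 2.8 kcal/mol. With the class's median instead, 28.0 kcal/mol less 0.8 kcal/mol makes 27.2 kcal/mol, 0.3 kcal/mol away from the computed 26.9 kcal/mol, inside the class's margin of 0.7 kcal/mol; on this step the class's rule is the closer of the two.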